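If the exo and the endo path start from the same ring and end in the same two molecules, what is there to tell them apart?

Both paths start from one ring skeleton, and the fork lies in a single feature: the exo or endo shape of the transition state. The exo path is drawn from `CC1=C(C(C)(C)C)CO[S@](=O)C1`, the endo path from `CC1=C(C(C)(C)C)CO[S@@](=O)C1`, but the two drawings are mirror images, and either enantiomer can take either path. With the reacting atoms labelled, the reaction as drawn is `CC(C)(C)[C:2]1=[C:6](C)[CH2:4][S@@:5](=O)[O:3][CH2:1]1>>CC(C)(C)[C:2]([C:6](C)=[CH2:4])=[CH2:1].O=[S:5]=[O:3]`.

Read that drawing slowly. The ring holds six atoms: C1, C2, C6, C4, S5 and O3. C2 carries the tert-butyl group, C6 carries a methyl group, and S5 carries a second oxygen outside the ring. C1 and C4 are the two methylene carbons, and C2 and C6 share the ring's double bond.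

Two bonds break, C4-S5 and C1-O3. Trace around the ring to check what that leaves: the chain C1, C2, C6, C4 on one side, and on the other the sulfur with its two oxygens. The chain keeps the tert-butyl group on C2 and the methyl group on C6. C4-C6 rises to a double bond. C2-C1 rises to a double bond. C6-C2 drops to a single bond. O3-S5 rises to a double bond. The products are the diene `C=C(C)C(=C)C(C)(C)C` and sulfur dioxide, `O=S=O`, on both paths.

So the bonds give no fork at all: each path makes and breaks exactly these. The paths go by their names, exo and endo, and at each transition state the reacting atoms form a ring of six atoms.

We will measure how far each bond has come by its bond order, and the bond orders are of Wiberg's kind, in the IAO basis, at B3LYP-D3(BJ)/def2-SVP. Three things are open now. How high does each path go above its reactant? Where do the two transition states stand, and how far have the breaking bonds come there? And how do the two product sides compare with the reactants?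

Begin with the heights, one transition state for each path. The setting, unless another is named: electronic energy, ωB97M-V/def2-TZVP//B3LYP-D3(BJ)/def2-SVP, the gas phase, with a barrier measured from the reactant at its lowest located minimum. Taking the paths in the order named, from the exo path to the endo path the barrier in electronic energy above the reactant at its lowest located minimum at ωB97M-V/def2-TZVP//B3LYP-D3(BJ)/def2-SVP in the gas phase goes down by 2.4 kcal/mol, from 25.6 kcal/mol to 23.2 kcal/mol.

What does that mean for the fork? The endo path is favoured over the exo path, of the paths computed.

Now look inside the two transition states. Where on its path does each one stand? The transition state is central in both paths. And the two bonds that break, C4-S5 and C1-O3? The two paths are about the same in the mean share of their change in bond order that the two breaking bonds have made, the share of its change in bond order that C4-S5 has made, the share of its change in bond order that C1-O3 has made and the synchronicity, all at the transition state.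

Turn next to the product side, where the diene and sulfur dioxide stand apart. The reaction energy in electronic energy between the separate, relaxed molecules of the two sides at ωB97M-V/def2-TZVP//B3LYP-D3(BJ)/def2-SVP in the gas phase on the exo path, 7.2 kcal/mol, and that on the endo path, 7.1 kcal/mol, are about the same. The small gap between them can only come from the conformers computed.

One more view remains, with the two barriers read at the method that produced the geometries. The barrier in electronic energy above the reactant at its lowest located minimum at B3LYP-D3(BJ)/def2-SVP in the gas phase on the endo path, 18.7 kcal/mol, is lower than that on the exo path, 20.8 kcal/mol.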